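What the forecaster could see was a pair of drawn structures, the list of bonds that change, and the level of theory at which the answer was wanted; what it could not see was any length, bond order or energy. The reactant is `O=C(C(F)(F)F)[C:2]#[C:9][CH2:7][O:1][CH:3]=[CH2:6]` and the product is `O=C(C(F)(F)F)[C:2]([CH2:6][CH:3]=[O:1])=[C:9]=[CH2:7]`. Read as drawn, C6 is the terminal carbon of the vinyl group on O1, C7 is the methylene group between O1 and the alkyne, and C2 is the alkyne carbon that bears the trifluoroacetyl group. C6-C2 forms and O1-C7 breaks. C3-O1 rises to a double bond and C7-C9 rises to a double bond, while C6-C3 drops to a single bond and C9-C2 drops to a double bond. The reacting atoms O1, C3, C6, C2, C9 and C7 form a ring of six atoms at the transition state, and C9 ends as the middle carbon of an allene.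

The forecaster reasoned that the trifluoroacetyl group pulls electrons out of the alkyne, so that C6 would find C2 a willing partner, but it mistook C2 for the electrophilic end, which in this ynone is the far carbon, C9. It expected any negative charge building at C2 to be taken up by the neighbouring carbonyl group. The forecaster concluded that the barrier should lie below that of a substrate lacking such a group. It also thought that a linear alkyne embedded in the ring would cost energy, and that closing the ring should carry an entropic penalty. For the geometry, the forecaster pictured a carbon-oxygen bond stretched well past its normal length, and it expected the new carbon-carbon bond to be still long. The forecaster argued that electron withdrawal at C2 should draw the forming bond in somewhat, and that the transition state would therefore be balanced and central.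

Geometry comes before energy. For the forming bond the optimised saddle point has a C6-C2 distance of 2.01 Å at the transition state, against a C6-C2 distance of 1.52 Å at the product end of the path. On this contact, the blind forecast of 2.20 Å for C6-C2 at the transition state is 0.19 Å longer than the calculated value. The breaking bond starts from an O1-C7 distance of 1.41 Å at the reactant end of the path and stands at an O1-C7 distance of 1.51 Å at the transition state. The forecast of 1.95 Å for O1-C7 is 0.44 Å longer than the calculated value.

Lengths alone leave open how much bonding has been exchanged, and for that a definition is needed: by bond order is meant the Wiberg bond order in the IAO basis, by charge the IAO charge, at B3LYP-D3(BJ)/def2-SVP. The saddle point carries a C6-C2 bond order of 0.42 at the transition state and an O1-C7 bond order of 0.81. Expressed as progress, C6-C2 has made 42% of its change in bond order, whereas O1-C7 has made 15% of its change in bond order. Within the rest of the ring the calculation finds a C3-O1 bond order of 1.25, a C6-C3 bond order of 1.49 and a C9-C2 bond order of 2.19. On average the two forming and breaking bonds stand at 29% of their change in bond order, and the same analysis returns a synchronicity of 0.53 at the transition state. Regarding where the saddle point lies between the two minima, the blind forecast that the transition state would be central does not hold: this is an early transition state.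

The energies need their convention stated once: the level is ωB97X-D/def2-TZVP//B3LYP-D3(BJ)/def2-SVP in the gas phase and the energies are given in free energy (harmonic, 1 M), unless something else is named; a barrier is counted from the minimum at the reactant end of the path. The rearrangement has a -27.3 kcal/mol reaction energy in free energy (harmonic, 1 M) between the minima at the two ends of the path at ωB97X-D/def2-TZVP//B3LYP-D3(BJ)/def2-SVP in the gas phase. The height of the saddle point depends on the functional and basis set applied to the fixed geometries, with a 23.9 kcal/mol barrier in free energy (harmonic, 1 M) above the minimum at the reactant end of the path at B3LYP-D3(BJ)/def2-SVP in the gas phase. A further evaluation yields a 27.6 kcal/mol barrier in free energy (harmonic, 1 M) above the minimum at the reactant end of the path at ωB97X-D/6-311+G(d,p)//B3LYP-D3(BJ)/def2-SVP in the gas phase. The reference evaluation of the same saddle point comes to a 28.5 kcal/mol barrier in free energy (harmonic, 1 M) above the minimum at the reactant end of the path at ωB97X-D/def2-TZVP//B3LYP-D3(BJ)/def2-SVP in the gas phase. In energy terms, the blind forecast of 24.0 kcal/mol for the barrier in free energy (harmonic, 1 M) above the minimum at the reactant end of the path at ωB97X-D/def2-TZVP//B3LYP-D3(BJ)/def2-SVP in the gas phase lies 4.5 kcal/mol under the calculated value.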